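Look at what sits on the reacting atoms of this step, `C/[CH:8]=[CH:5]\C.N[O:2][CH:7]=O>>C[C@H:8]([CH:7]=O)[C@@H:5](C)[O:2]N`: you find a methyl group and a hydrogen on each of C8 and C5, a hydrogen and a doubly bonded oxygen on C7, and an amino group on O2. The bonds that change in this step: a carbon-carbon bond forms, a carbon-oxygen bond forms, a carbon-oxygen bond breaks and a carbon-carbon double bond becomes a single bond; the members of its class, steps that start from two molecules, drawn from a public data set and recomputed here, share this pattern. The class takes in which changing bonds share an atom and leaves out all else in a structure; in size the members go up to 10 non-hydrogen atoms. What are the two molecules? One is an alkene of four carbons, with C8 and C5 joined by a double bond and the two methyl groups drawn cis. The other holds a formyl group, C7 with its doubly bonded oxygen, attached through O2 to the amino nitrogen. Which bonds change, and between which atoms? C7-O2 breaks, C8-C7 forms, C5-O2 forms, and C5-C8 drops to a single bond. What shape do the reacting atoms take at the saddle point? There C5, C8, C7 and O2 form a ring of four atoms. And what is new in the product, the one molecule that the two become? C8 now bears the formyl group beside its methyl group and hydrogen, C5 bears O2 with its amino group beside its methyl group and hydrogen, and both carbons are drawn as stereocentres. Both barriers are electronic energies in the gas phase, counted from the separated molecules, on geometries from B3LYP-D3(BJ)/def2-SVP. 48.9 kcal/mol at B3LYP/def2-SVP, 42.3 kcal/mol at B3LYP-D3(BJ)/def2-SVP: this step's barrier moves by -6.6 kcal/mol between the two. The 179 steps of its class computed alike show -6.4 kcal/mol in the median for that change, eight of ten between -8.1 kcal/mol and -5.2 kcal/mol: this step lies inside that span. Add the class's median to a barrier at B3LYP/def2-SVP: in eight of ten or more of these steps the sum lay within 1.7 kcal/mol of the barrier at B3LYP-D3(BJ)/def2-SVP; on a next step of the class allow for as much. On this step itself the barrier at B3LYP/def2-SVP lies 6.6 kcal/mol from the one at B3LYP-D3(BJ)/def2-SVP; the median added brings it to 42.5 kcal/mol, 0.2 kcal/mol away: within the allowance. The 179 steps counted include this step.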